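How high is the barrier of this step, you ask, and is it one number or several?

Start with the groups on the reacting atoms in `FC(F)(F)[C:7]#[N+:5][N-:1]c1ccccc1.Cl[C:6]#[CH:9]>>FC(F)(F)[c:7]1[n:5][n:1](-c2ccccc2)[cH:9][c:6]1Cl`. C7 carries the trifluoromethyl group and N1 carries the phenyl ring, with N5 between them. On the other partner, C6 carries the chlorine and C9 carries a hydrogen. The new bonds C7-C6 and N1-C9 close a ring of five atoms, and that ring also holds N5.

The step drawn here, read from left to right, is a 1,3-dipolar cycloaddition of a nitrile imine to an alkyne.

What would one expect from the structures alone? The forecaster reasoned that the trifluoromethyl group would pull electron density out of the dipole. It reasoned that this pull would leave the barrier a little below that of a plain aryl dipole. The forecaster thought the phenyl ring would spread the negative charge and raise the barrier slightly. The forecaster expected the step to release energy, with two pi bonds traded for two sigma bonds and a new ring gained.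

Here is the convention for what follows: unless something else is named, barriers are counted from the separated molecules and given in electronic energy, in the gas phase, at ωB97M-V/def2-TZVP//B3LYP-D3(BJ)/def2-SVP. This step has a barrier of 9.9 kcal/mol at ωB97M-V/def2-TZVP//B3LYP-D3(BJ)/def2-SVP in the gas phase, in electronic energy, above the separated molecules. The blind forecast of 12.0 kcal/mol for the barrier in electronic energy above the separated molecules at ωB97M-V/def2-TZVP//B3LYP-D3(BJ)/def2-SVP in the gas phase was 2.1 kcal/mol too high.

Zero-point energy is the vibrational energy that a molecule keeps even in its lowest state. With that term included, the step has a barrier of 10.0 kcal/mol at ωB97M-V/def2-TZVP//B3LYP-D3(BJ)/def2-SVP in the gas phase, in electronic energy with zero-point energy, above the separated molecules. Enthalpy comes next, with a barrier of 9.7 kcal/mol at ωB97M-V/def2-TZVP//B3LYP-D3(BJ)/def2-SVP in the gas phase, in enthalpy, above the separated molecules. Free energy brings a barrier of 20.6 kcal/mol at ωB97M-V/def2-TZVP//B3LYP-D3(BJ)/def2-SVP in the gas phase, in free energy (harmonic, 1 atm), above the separated molecules. A different treatment of the low modes brings a barrier of 21.4 kcal/mol at ωB97M-V/def2-TZVP//B3LYP-D3(BJ)/def2-SVP in the gas phase, in free energy (low modes after Grimme, 1 atm), above the separated molecules. Changing the standard state brings a barrier of 18.7 kcal/mol at ωB97M-V/def2-TZVP//B3LYP-D3(BJ)/def2-SVP in the gas phase, in free energy (harmonic, 1 M), above the separated molecules, and the low-mode treatment in that standard state brings a barrier of 19.5 kcal/mol at ωB97M-V/def2-TZVP//B3LYP-D3(BJ)/def2-SVP in the gas phase, in free energy (low modes after Grimme, 1 M), above the separated molecules.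

All of these start from the separated molecules. The two partners can also sit together as a complex, and that complex is a starting point of its own. From there the step has a barrier of 12.9 kcal/mol at ωB97M-V/def2-TZVP//B3LYP-D3(BJ)/def2-SVP in the gas phase, in electronic energy, above the complex of the two partners. Free energy from the same start shows a barrier of 15.8 kcal/mol at ωB97M-V/def2-TZVP//B3LYP-D3(BJ)/def2-SVP in the gas phase, in free energy (harmonic, 1 M), above the complex of the two partners.

The end of the path remains. The step has a -115.1 kcal/mol reaction energy at ωB97M-V/def2-TZVP//B3LYP-D3(BJ)/def2-SVP in the gas phase, in electronic energy, between the minima at the two ends of the path. It also has a -110.5 kcal/mol reaction energy at B3LYP-D3(BJ)/def2-SVP in the gas phase, in electronic energy, between the minima at the two ends of the path. The separated sides have a -118.2 kcal/mol reaction energy at ωB97M-V/def2-TZVP//B3LYP-D3(BJ)/def2-SVP in the gas phase, in electronic energy, between the separate, relaxed molecules of the two sides. The blind forecast of -72.0 kcal/mol for the reaction energy in electronic energy between the separate, relaxed molecules of the two sides at ωB97M-V/def2-TZVP//B3LYP-D3(BJ)/def2-SVP in the gas phase was 46.2 kcal/mol too high.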